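Notes to self on this step, reading off `O=[C:3]=[C:1](F)F.Fc1ccccc1C[C:6]#[CH:7]>>O=[C:3]1[C:1](F)(F)[CH:7]=[C:6]1Cc1ccccc1F`: C1-C7 and C3-C6 are the two bonds to make. C1-C3 drops to a single bond. C6-C7 starts as a triple bond and ends as a double bond.

Now atom by atom. C1 carries both fluorines and C3 carries the oxygen; these two are the neighbouring carbons of the ketene. C6 is the alkyne carbon that bears the fluorobenzyl group through its methylene carbon, and C7 is the alkyne end with the hydrogen. The fluorines stay on C1, the oxygen stays on C3, and the hydrogen stays on C7. C1 ends up joined to C7 and C3 to C6, so the product has a four-membered ring made of C1, C3, C6 and C7.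

As drawn, from left to right, this step is a [2+2] cycloaddition of a ketene with an alkyne to a cyclobutenone.

Open questions for this one saddle point: how high is it above the complex of the two partners? What is the reaction energy? And how far do those two numbers differ from one level to the next on the same structures?

The saddle point and the minima on both sides were optimised at B3LYP-D3(BJ)/def2-SVP, so that is where I start. The other two levels are single points on those structures.

The level is B3LYP-D3(BJ)/def2-SVP in the gas phase, the energies are given in electronic energy and a barrier is counted from the complex of the two partners, unless something else is named. Starting there, the calculation finds a 9.3 kcal/mol barrier above the complex of the two partners, in electronic energy at B3LYP-D3(BJ)/def2-SVP in the gas phase. The step as a whole comes with a reaction energy of -67.0 kcal/mol between the minima at the two ends of the path, in electronic energy at B3LYP-D3(BJ)/def2-SVP in the gas phase.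

Next in line by name is the level with the same basis set. This single point yields a 9.5 kcal/mol barrier above the complex of the two partners, in electronic energy at B3LYP/def2-SVP//B3LYP-D3(BJ)/def2-SVP in the gas phase. For the two ends of the path it has a reaction energy of -69.2 kcal/mol between the minima at the two ends of the path, in electronic energy at B3LYP/def2-SVP//B3LYP-D3(BJ)/def2-SVP in the gas phase. Set against B3LYP-D3(BJ)/def2-SVP, B3LYP/def2-SVP//B3LYP-D3(BJ)/def2-SVP moves the barrier, counted from the complex of the two partners, by 0.2 kcal/mol: the two values count as about the same; both barriers are in electronic energy in the gas phase.

Last comes the third level. On the same structures, the saddle point now stands at an 11.0 kcal/mol barrier above the complex of the two partners, in electronic energy at ωB97X-D/6-311+G(d,p)//B3LYP-D3(BJ)/def2-SVP in the gas phase. The two ends of the path come out with a reaction energy of -71.1 kcal/mol between the minima at the two ends of the path, in electronic energy at ωB97X-D/6-311+G(d,p)//B3LYP-D3(BJ)/def2-SVP in the gas phase. Set against B3LYP-D3(BJ)/def2-SVP, ωB97X-D/6-311+G(d,p)//B3LYP-D3(BJ)/def2-SVP raises the barrier, counted from the complex of the two partners, by 1.7 kcal/mol; both barriers are in electronic energy in the gas phase.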